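Question: by which sequence of bond changes does the step `COC(=O)Cc1cc[c:9](-[c:4]2[n:2][o:5][c:1](=O)[o:7]2)o1>>COC(=O)Cc1cc[c:9]([N:2]=[C:4]=[O:7])o1.O=[C:1]=[O:5]` run, and how high is its barrier?

Answer: C4 sits in a five-membered ring between N2 and O7 and carries the furan carbon C9 as its substituent. N2 is bonded to O5, and O5 to C1, which also bears a carbonyl oxygen and is bonded to O7. The furan ring holds a second substituent, a methylene carrying the methyl ester group, on the other carbon next to its ring oxygen.

The step drawn here, read from left to right, is a loss of carbon dioxide from a dioxazolone to an isocyanate (the Lossen type).

One bond forms and three break: C9-N2 forms, while C9-C4, N2-O5 and C1-O7 break. In the drawn products C4-O7 rises to a double bond, and O5-C1 rises to a double bond too.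

From the structures one would expect N2-O5 to be the weakest link, a single bond between two electronegative atoms inside the ring. The forecaster reasoned that stretching this bond would start the cascade, and that C1-O7 would then let go to release carbon dioxide. It expected the furan carbon C9 to slide from C4 onto an electron-deficient N2, in a shift coupled to the nitrogen-oxygen cleavage. The forecaster pictured two phases along the path: N2-O5 cleavage on the way up to the transition state, then migration of C9 with loss of the carbon dioxide fragment past it. The transition state should be central, with N2-O5 largely broken and the shift of C9 only beginning. The forecaster judged that the furan group and the formation of carbon dioxide would both ease the nitrogen-oxygen cleavage.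

Now to the calculation. Unless something else is named, barriers are counted from the minimum at the reactant end of the path and given in electronic energy, in the gas phase, at B3LYP-D3(BJ)/def2-SVP. Charges are IAO charges and bond orders are Wiberg bond orders in the IAO basis.

Look at the ring bonds N2-O5 and C1-O7: once 25% of the stretch of the path in which the bonds change lies behind, the electronic energy at B3LYP-D3(BJ)/def2-SVP in the gas phase has come to 37.5 kcal/mol above the minimum at the reactant end of the path; C9-N2 measures 2.15 Å (bond order 0.14), C9-C4 measures 1.49 Å (0.93), N2-O5 measures 1.85 Å (0.50), C1-O7 measures 1.89 Å (0.39). The blind forecast that C1-O7 would let go after N2-O5 does not hold: at this point C1-O7 already has the lower bond order of the two.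

Where does the transition state lie? The transition state lies at 31% of the stretch of the path in which the bonds change. The blind forecast that the transition state would be central holds: the four forming and breaking bonds have made 43% of their change in bond order at the transition state, on average: by that measure (under 40% early, over 60% late) it is central; where it lies on the way, in per cent of the stretch, is another measure. N2-O5 is further along than C9-N2 at the transition state, and C1-O7 is further along than C9-N2 at the transition state.

How high does the energy stand there? The calculation finds a barrier that comes to 42.6 kcal/mol above the minimum at the reactant end of the path, in electronic energy at ωB97M-V/def2-TZVP//B3LYP-D3(BJ)/def2-SVP in the gas phase. The path's own energies give a barrier that comes to 38.9 kcal/mol above the minimum at the reactant end of the path, in electronic energy at B3LYP-D3(BJ)/def2-SVP in the gas phase. The blind forecast of 30.0 kcal/mol for the barrier in electronic energy above the minimum at the reactant end of the path at B3LYP-D3(BJ)/def2-SVP in the gas phase came out 8.9 kcal/mol too low.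

Do the bonds change together or one after the other? The blind forecast that N2-O5 would change before C9-N2 along the path holds: along the path N2-O5 changes before C9-N2. Along the path C1-O7 changes before C9-N2, and along the path N2-O5 changes before C9-C4. On the shape of the path, the blind forecast that the path would run in two stages does not hold: the path has a single stage.

For the bonds at C9, namely C9-N2 and C9-C4, once 76% of the stretch of the path in which the bonds change lies behind, the electronic energy at B3LYP-D3(BJ)/def2-SVP in the gas phase has come to 0.4 kcal/mol below the minimum at the reactant end of the path; C9-N2 measures 1.47 Å (bond order 0.87), C9-C4 measures 1.73 Å (0.35), N2-O5 measures 2.59 Å (0.00), C1-O7 measures 2.45 Å (0.02). From the point at 76% of that stretch the energy has 46.5 kcal/mol yet to fall to the minimum at the product end of the path. The step has a reaction energy that comes to -46.9 kcal/mol between the minima at the two ends of the path, in electronic energy at B3LYP-D3(BJ)/def2-SVP in the gas phase.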